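`CO[C:7](=[CH2:2])[O:5][CH2:9][C:1](c1ccncc1)=[CH2:4]`

What happens to this rearrangement when the 4-pyridyl group on C1 is swapped for a formyl group?

Let us read the drawing slowly. Here is the 4-pyridyl member: `CO[C:7](=[CH2:2])[O:5][CH2:9][C:1](c1ccncc1)=[CH2:4]>>CO[C:7]([CH2:2][CH2:4][C:1](c1ccncc1)=[CH2:9])=[O:5]`. The formyl member starts from `[CH2:4]=[C:1](C=O)[CH2:9][O:5][C:7](=[CH2:2])OC` and ends at `[CH2:9]=[C:1](C=O)[CH2:4][CH2:2][C:7](=[O:5])OC`. On C7 sit a methoxy group, O5 and the methylene end C2. C1 carries the group that varies, and it is joined by a double bond to C4 and by a single bond to C9. The atoms that take part run in one chain: C2, C7, O5, C9, C1, C4. C2-C4 forms and O5-C9 breaks. The drawing also shows that C7-O5 rises to a double bond, C9-C1 rises to a double bond, and C2-C7 and C1-C4 each drop to a single bond. C1 itself stands on neither the forming bond nor the breaking bond. It sits next to C4 and next to C9.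

What could one foresee from these structures? The forecaster pictured C2 as the donor end and C4 as the acceptor end. It reasoned that a withdrawing group conjugated with the double bond to C4 would make C4 more electrophilic. The forecaster judged the formyl group a strong acceptor attached directly to C1, and it thought the effect of the 4-pyridyl group would be diluted across its ring. It also argued that the boat arrangement would sit more easily with the small formyl group than with the pyridyl ring. The forecaster concluded that the formyl member would have the lower barrier, and it guessed at the size of the gap.

For the calculation, the level is ωB97M-V/def2-TZVP//B3LYP-D3(BJ)/def2-SVP in the gas phase, the energies are given in electronic energy and a barrier is counted from the reactant at its lowest located minimum, unless something else is named. The members are compared by their boat transition states, and the chair ones are left out. The blind forecast that the formyl member would have the lower barrier holds: the barrier in electronic energy above the reactant at its lowest located minimum at ωB97M-V/def2-TZVP//B3LYP-D3(BJ)/def2-SVP in the gas phase for the formyl member, 22.0 kcal/mol, is lower than that for the 4-pyridyl member, 25.9 kcal/mol. As for the size of the gap, the blind forecast of 2.5 kcal/mol for the gap by which the formyl member would lie below the other, both barriers taken in electronic energy above the reactant at its lowest located minimum at ωB97M-V/def2-TZVP//B3LYP-D3(BJ)/def2-SVP in the gas phase, came out 1.4 kcal/mol too small, which counts as a hit. Going from one group to the other, the barrier in electronic energy above the reactant at its lowest located minimum at ωB97M-V/def2-TZVP//B3LYP-D3(BJ)/def2-SVP in the gas phase of the formyl member lies 3.9 kcal/mol below that of the 4-pyridyl member.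

Now open each transition state. Bond orders are Wiberg bond orders in the IAO basis, at B3LYP-D3(BJ)/def2-SVP. Begin at C4, the atom beside C1 that takes the new bond: the share of its change in bond order that C2-C4 has made at the transition state of the formyl member, 40%, is larger than that at the transition state of the 4-pyridyl member, 29%. On the other side of C1 stands C9, and there the share of its change in bond order that O5-C9 has made at the transition state of the formyl member, 31%, is smaller than that at the transition state of the 4-pyridyl member, 44%. Step back from the single bonds: the mean share of their change in bond order that the two forming and breaking bonds have made at the transition state of the 4-pyridyl member, 37%, and that at the transition state of the formyl member, 35%, are about the same. The transition state is early in both members.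

How evenly do the bonds change? The synchronicity at the transition state of the formyl member, 0.87, is larger than that at the transition state of the 4-pyridyl member, 0.79.

And where does the step end? The reaction energy in electronic energy between the reactant and the product, each at its lowest located minimum at ωB97M-V/def2-TZVP//B3LYP-D3(BJ)/def2-SVP in the gas phase for the 4-pyridyl member, -37.2 kcal/mol, is higher than that for the formyl member, -38.3 kcal/mol.

Does the share of its change made by C2-C4 at the transition state go along with the barrier here?

In this pair the lower barrier in electronic energy above the reactant at its lowest located minimum at ωB97M-V/def2-TZVP//B3LYP-D3(BJ)/def2-SVP in the gas phase goes with the larger share of its change in bond order that C2-C4 has made at the transition state.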